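`COc1ccccc1[C@@H](C)[CH:9]=[O+:2][BH3-:4]`

Next to the reacting carbon C9 in `COc1ccccc1[C@@H](C)[CH:9]=[O+:2][BH3-:4]>>COc1ccccc1[C@@H](C)[CH2:9][O:2][BH2:4]` stands a saturated stereogenic carbon, which bears a methyl group, one hydrogen and a phenyl ring. That ring carries a methoxy group on the ring carbon adjacent to its point of attachment, and the ring itself stands one carbon away from C9. C9 is a formyl carbon: it bears one hydrogen and is drawn doubly bonded to O2. O2 carries a formal positive charge and is joined to B4, which carries a formal negative charge and three hydrogens, H4 among them. The reactant is the adduct of borane with an aldehyde, the boron bound at the carbonyl oxygen. One molecule goes in and one comes out: H4 moves within the adduct, from the boron on O2 onto the carbon on O2. In this single step B4-H4 breaks, H4-C9 forms, and C9-O2 drops to a single bond. The product is a neutral alkoxyborane, in which C9 now bears two hydrogens, B4 bears two hydrogens, and O2 and B4 carry no formal charge.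

Of this reaction's class 37 reactions are computed by us and summarised on a card (the numbers of one class's reactions, counted together); each is, as drawn, a hydride shift from boron to carbon in the Lewis adduct of a borane and a carbonyl compound; these reactions all start from the adduct of an aldehyde whose formyl group stands on a saturated carbon, and borane or dimethylborane, and have their barrier counted from that adduct, not from the free reactants. The level is ωB97M-V/def2-TZVP//B3LYP-D3(BJ)/def2-SVP in the gas phase, the energies are electronic, and a barrier counts from the minimum at the reactant end of the path. The card's median barrier is 13.3 kcal/mol, and eight of ten of its barriers lie between 11.0 kcal/mol and 14.1 kcal/mol. As an estimate for a member left out, the median of the others has a mean absolute error of 0.9 kcal/mol; for 86% of the members it lies within two kcal/mol. This reaction's own estimate, made without it, is 13.3 kcal/mol. This reaction's barrier from the calculation itself is 14.2 kcal/mol. Against the card's middle eight tenths this barrier lies at the span's upper edge, within 0.1 kcal/mol of that end. Estimate and calculation lie 0.9 kcal/mol apart, the estimate too low; on the mean the card errs by 0.9 kcal/mol, so this miss is about as large. At the saddle point, H4-C9 measures 1.94 Å to 2.12 Å in eight of ten of the card's reactions, 2.08 Å by the card's estimate and 2.07 Å in the calculation; B4-H4 measures 1.24 Å to 1.26 Å in eight of ten of the card's reactions, 1.24 Å by the card's estimate and 1.25 Å in the calculation.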